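Let us start by reading what sits on the reacting atoms in the step on the board, `C/[CH:3]=[S+:4]/[O-:8].CC(=O)O[C:1]1=[CH:5]CCCC1>>CC(=O)O[C@@:1]12CCCC[C@@H:5]1[C@H:3](C)[S:4][O:8]2`. C3 carries a methyl group and one hydrogen, and it is double-bonded to S4, which bears the formal plus charge. O8 hangs on S4 with the formal minus charge. In the other partner, C1 carries the ester group through its oxygen, C5 carries one hydrogen, and the double bond C5-C1 lies in a six-membered ring. Two bonds form, C3-C5 and O8-C1. C3-S4 and C5-C1 each drop to a single bond. The product holds a new five-membered ring with sulfur and oxygen side by side, fused to the six-membered one.

As drawn, from left to right, this step is a 1,3-dipolar cycloaddition of a sulfine (a thiocarbonyl oxide) to an alkene. The ring that holds the reacting double bond sits under the dipole's middle atom, and the group on that ring's reacting carbon points away from that atom.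

What should the climb cost us? The forecaster judged the sulfine a fairly stable and moderately reactive partner. It thought the enol ester rich enough in electrons to pair well with that partner. It reasoned that the three substituents on the alkene would cost some energy. It assumed a further cost from C1 becoming a quaternary centre with the ester group on it. The ring with the double bond would also have to flatten and pucker again.

For the reaction energy the forecaster reasoned that two new sigma bonds replacing two pi bonds would pay strongly. It expected the weak sulfur-oxygen single bond in the product to give some of that back. The bicyclic product with its quaternary carbon should pay a price too. The forecaster concluded on a clearly exothermic step.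

Now let us turn to the calculation. What follows is electronic energy at ωB97M-V/def2-TZVP on geometries from B3LYP-D3(BJ)/def2-SVP in the gas phase wherever nothing else is named, with each barrier counted from the separated molecules. For the climb to the saddle point we have a barrier in electronic energy above the separated molecules at ωB97M-V/def2-TZVP//B3LYP-D3(BJ)/def2-SVP in the gas phase that comes to 18.8 kcal/mol. The blind forecast of 18.0 kcal/mol for the barrier in electronic energy above the separated molecules at ωB97M-V/def2-TZVP//B3LYP-D3(BJ)/def2-SVP in the gas phase was 0.8 kcal/mol too low, which counts as a hit.

So far we have counted from the separated molecules. The two partners also form a complex, and that gives us a second place to start the count. From that second zero we read a barrier in electronic energy above the complex of the two partners at ωB97M-V/def2-TZVP//B3LYP-D3(BJ)/def2-SVP in the gas phase that comes to 26.1 kcal/mol. We can also ask how far apart the two zeros lie on the geometry's own level: counted from the complex of the two partners the barrier in electronic energy at B3LYP-D3(BJ)/def2-SVP in the gas phase is 12.7 kcal/mol higher than counted from the separated molecules. Keep basis-set superposition in mind: with a double-zeta basis, partners that sit close use each other's basis functions, so the complex and the saddle point both come out a few kcal/mol too low relative to the separated molecules.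

What happens when we keep the geometries and change the level? On the geometries optimised at B3LYP-D3(BJ)/def2-SVP, the saddle point's and those of the minima on both sides, the barrier in electronic energy above the separated molecules in the gas phase comes to 6.3 kcal/mol at B3LYP-D3(BJ)/def2-SVP, 11.6 kcal/mol at M06-2X/6-311+G(d,p), 18.9 kcal/mol at M06-2X/def2-TZVP, 6.2 kcal/mol at PBE0-D3(BJ)/def2-SVP and 18.8 kcal/mol at ωB97M-V/def2-TZVP. We can take these one at a time. Going from B3LYP-D3(BJ)/def2-SVP to PBE0-D3(BJ)/def2-SVP//B3LYP-D3(BJ)/def2-SVP, in electronic energy in the gas phase, moves the barrier, counted from the separated molecules, by 0.1 kcal/mol, which counts as about the same. Going from B3LYP-D3(BJ)/def2-SVP to M06-2X/6-311+G(d,p)//B3LYP-D3(BJ)/def2-SVP, in electronic energy in the gas phase, raises the barrier, counted from the separated molecules, by 5.3 kcal/mol. Going from B3LYP-D3(BJ)/def2-SVP to M06-2X/def2-TZVP//B3LYP-D3(BJ)/def2-SVP, in electronic energy in the gas phase, raises the barrier, counted from the separated molecules, by 12.6 kcal/mol.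

Where does the step lead? We find a -42.4 kcal/mol reaction energy in electronic energy between the separate, relaxed molecules of the two sides at ωB97M-V/def2-TZVP//B3LYP-D3(BJ)/def2-SVP in the gas phase. The blind forecast of -24.0 kcal/mol for the reaction energy in electronic energy between the separate, relaxed molecules of the two sides at ωB97M-V/def2-TZVP//B3LYP-D3(BJ)/def2-SVP in the gas phase was 18.4 kcal/mol too high. The path shows a -35.1 kcal/mol reaction energy in electronic energy between the minima at the two ends of the path at ωB97M-V/def2-TZVP//B3LYP-D3(BJ)/def2-SVP in the gas phase. We also read a -38.6 kcal/mol reaction energy in electronic energy between the minima at the two ends of the path at B3LYP-D3(BJ)/def2-SVP in the gas phase.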